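`CC(=O)OC[n:8]1[n:3][cH:7][n:2][n:5]1`

What happens to the barrier for loss of dinitrogen from a tetrazole ring when the acetoxymethyl group on N8 is exchanged for a difluoromethyl group?

As drawn, the acetoxymethyl member reacts as `CC(=O)OC[n:8]1[n:3][cH:7][n:2][n:5]1>>CC(=O)OC[N-:8][N+:3]#[CH:7].[N:2]#[N:5]`, and the difluoromethyl member starts from `FC(F)[n:8]1[n:3][cH:7][n:2][n:5]1`. The ring has five atoms, N8, N3, C7, N2 and N5, with a hydrogen on C7. The varied group sits directly on N8, an atom that loses a bond, and the rest of the ring is the same in both members. N8-N5 breaks and C7-N2 breaks, and N2 and N5 leave as dinitrogen. What stays behind is a chain of N8, N3 and C7, with a formal negative charge on N8 and a formal positive charge on N3.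

From these structures one would expect the group on N8 to matter through the charge that N8 must take up as the ring opens. The forecaster reasoned that two fluorines on the carbon attached to N8 would stabilise that build-up by inductive withdrawal. It judged that the acetoxymethyl group would pull on N8 too, but that its oxygen would act more weakly, mistakenly placing that oxygen one atom further away when it sits on the carbon attached to N8, just as the fluorines do. The forecaster concluded that the difluoromethyl member would have the lower barrier, and it guessed a size for the gap between the two.

The level is ωB97M-V/def2-TZVP//B3LYP-D3(BJ)/def2-SVP in the gas phase, the energies are given in electronic energy and a barrier is counted from the reactant at its lowest located minimum, unless something else is named. The blind forecast that the difluoromethyl member would have the lower barrier holds: the barrier in electronic energy above the reactant at its lowest located minimum at ωB97M-V/def2-TZVP//B3LYP-D3(BJ)/def2-SVP in the gas phase for the difluoromethyl member, 43.4 kcal/mol, is lower than that for the acetoxymethyl member, 48.3 kcal/mol. As to the size of the difference, the blind forecast of 2.5 kcal/mol for the gap by which the difluoromethyl member would lie below the other, both barriers taken in electronic energy above the reactant at its lowest located minimum at ωB97M-V/def2-TZVP//B3LYP-D3(BJ)/def2-SVP in the gas phase, came out 2.4 kcal/mol too small. Stated from one member to the other, the barrier in electronic energy above the reactant at its lowest located minimum at ωB97M-V/def2-TZVP//B3LYP-D3(BJ)/def2-SVP in the gas phase of the acetoxymethyl member lies 4.9 kcal/mol above that of the difluoromethyl member. For comparison, the barrier in electronic energy above the reactant at its lowest located minimum at B3LYP-D3(BJ)/def2-SVP in the gas phase for the acetoxymethyl member, 42.1 kcal/mol, is higher than that for the difluoromethyl member, 37.8 kcal/mol.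

Next come the two transition states, one bond at a time. The varied group stands on N8, and N8-N5 is the bond to ask about. N8-N5 at the transition state of the difluoromethyl member, 2.25 Å, is longer than that bond at the transition state of the acetoxymethyl member, 2.18 Å. C7 stands two bonds away from N8, through N3, and it holds the other breaking bond. C7-N2 at the transition state of the acetoxymethyl member, 1.81 Å, is longer than that bond at the transition state of the difluoromethyl member, 1.77 Å.

How far each bond has come is the remaining question at the saddle point. Bond orders are Wiberg bond orders in the IAO basis, at B3LYP-D3(BJ)/def2-SVP. The two members are about the same in the share of its change in bond order that C7-N2 has made and the share of its change in bond order that N8-N5 has made, all at the transition state. The transition state is late in both members.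

The step ends in `C#[N+][N-]COC(C)=O` for the acetoxymethyl member and `C#[N+][N-]C(F)F` for the difluoromethyl member, each beside `N#N`. The reaction energy in electronic energy between the separate, relaxed molecules of the two sides at ωB97M-V/def2-TZVP//B3LYP-D3(BJ)/def2-SVP in the gas phase for the difluoromethyl member, 16.3 kcal/mol, is lower than that for the acetoxymethyl member, 22.8 kcal/mol.

Does the N8-N5 distance at the transition state go along with the barrier in this pair?

In this pair the lower barrier in electronic energy above the reactant at its lowest located minimum at ωB97M-V/def2-TZVP//B3LYP-D3(BJ)/def2-SVP in the gas phase goes with the longer N8-N5 distance at the transition state.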